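A: In `COC(OC)[C@@H:9]1[N:3]=[C:5](OC)[CH2:1]1>>COC(OC)/[CH:9]=[N:3]/[C:5](OC)=[CH2:1]`, how far has C1-C9 stretched by the time the step reaches its transition state?

B: Let us begin with the drawn structures and leave the numbers aside for a moment. The left side, `CO[C:5]1=[N:3][C@@H:9](C(OC)OC)[CH2:1]1`, contains a four-membered ring. Going round it, C9 is joined to N3, N3 is double-bonded to C5, C5 is joined to C1, and C1 closes back onto C9. C5 carries a methoxy group, C9 carries a dimethoxymethyl group and one hydrogen, and C1 is a methylene carbon. The right side, `[CH2:1]=[C:5](/[N:3]=[CH:9]/C(OC)OC)OC`, is an open chain built from the same atoms. Comparing the two drawings, C1-C9 breaks, C1-C5 rises to a double bond, N3-C9 rises to a double bond, and C5-N3 drops to a single bond.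

The step drawn here, read from left to right, is a four-electron ring opening of a 1-azetine.

Four bonds are involved, and that leaves several things open. How far has each one travelled at the transition state? Where does that point lie between the ring and the chain? Does anything interrupt the path on the way? How high is the climb, and where does the step end?

Take the saddle point itself, which the calculation locates with a single imaginary frequency of 591i cm-1. For the bond you asked about, the optimised structures have C1-C9 measuring 1.56 Å at the reactant end of the path, and then C1-C9 measuring 2.16 Å at the transition state.

To say how far the bonds have changed, we need one convention: the charges are IAO charges and the bond orders are of Wiberg's kind, in the IAO basis, at B3LYP-D3(BJ)/def2-SVP. The bond being cleaved stands at C1-C9 with a bond order of 0.56 at the transition state. The other three stand at C1-C5 with a bond order of 1.29, N3-C9 with a bond order of 1.33 and C5-N3 with a bond order of 1.45. Measured against the open chain, C1-C9 has covered 46% of the way to its product bond order.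

Which way does charge move between the two ends of the breaking bond? The path starts with a charge of -0.29 e on C1 at the reactant end of the path and a charge of 0.01 e on C9. The saddle point carries a charge of -0.38 e on C1 at the transition state and a charge of 0.04 e on C9.

Now for the position on the path: the transition state is central, and the path has a single stage.

That leaves the energies. Here, unless something else is named, an energy here is an enthalpy at ωB97M-V/def2-TZVP on geometries from B3LYP-D3(BJ)/def2-SVP in the gas phase, and a barrier is counted from the reactant at its lowest located minimum. For the climb from the ring, the calculation gives a barrier of 39.6 kcal/mol in enthalpy above the reactant at its lowest located minimum at ωB97M-V/def2-TZVP//B3LYP-D3(BJ)/def2-SVP in the gas phase.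

And where does the step end, once the chain has relaxed? The two sides are separated by a reaction energy in enthalpy between the separate, relaxed molecules of the two sides at ωB97M-V/def2-TZVP//B3LYP-D3(BJ)/def2-SVP in the gas phase that comes to 6.7 kcal/mol.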